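`C/[C:4](C(=O)C(F)(F)F)=[S+:2]\[O-:6].FC[C:9]#[CH:5]`

Take the bonds you have to make. Two bonds form, C4-C5 and O6-C9, and no drawn bond breaks outright; C4-S2 drops to a single bond and C5-C9 to a double bond. Here is the fluoro member as drawn: `C/[C:4](C(=O)C(F)(F)F)=[S+:2]\[O-:6].FC[C:9]#[CH:5]>>C[C@@:4]1(C(=O)C(F)(F)F)[S:2][O:6][C:9](CF)=[CH:5]1`. The molecule `C/[C:4](=[S+:2]\[O-:6])C(=O)C(F)(F)F` brings C4, S2 and O6, and the alkyne `[CH:5]#[C:9]CF` brings C5 and C9. Count round the product and you find a ring of five atoms: C4, S2, O6, C9 and C5.

Now the one change. In the trifluoromethyl member the alkyne is `[CH:5]#[C:9]CC(F)(F)F`, and `C/C(=[S+]\[O-])C(=O)C(F)(F)F` stays as it was. Where does the change sit? A methylene carbon hangs on C9, and C9 is an atom that gains a bond. That methylene carbon carries a fluorine in the fluoro member and a trifluoromethyl group in the trifluoromethyl member. So the atom that carries the change is bonded to a reacting atom and itself takes part in no bond change.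

What does that do to the barrier? And at the transition state, does O6-C9, the bond at C9, answer to the change, or does C4-C5?

Begin with the energy. Unless the sentence names something else, read every energy as electronic energy at ωB97M-V/def2-TZVP on geometries from B3LYP-D3(BJ)/def2-SVP in the gas phase and every barrier as measured from the separated molecules. In the calculation, going from the trifluoromethyl member to the fluoro member lowers the barrier in electronic energy above the separated molecules at ωB97M-V/def2-TZVP//B3LYP-D3(BJ)/def2-SVP in the gas phase by 1.2 kcal/mol, from 23.5 kcal/mol to 22.3 kcal/mol.

Now look at the transition state of each member. The bond orders are of Wiberg's kind, in the IAO basis, at B3LYP-D3(BJ)/def2-SVP. In the fluoro member the reacting atoms form a ring of five atoms, s-cis at the carbonyl group on C4, and the trifluoromethyl member has a ring of five atoms, s-cis at that same group.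

Where on the path do these saddle points stand? The transition state is early in both members. How far has O6-C9 come, at the carbon next to the change, then C4-C5, and how evenly do the two bonds change? The two members are about the same in the mean share of their change in bond order that the two forming bonds have made, the share of its change in bond order that C4-C5 has made, the share of its change in bond order that O6-C9 has made and the synchronicity, all at the transition state.

Where does the step end, once the ring is closed? For the finished ring, the reaction energy in electronic energy between the separate, relaxed molecules of the two sides at ωB97M-V/def2-TZVP//B3LYP-D3(BJ)/def2-SVP in the gas phase for the fluoro member, -53.4 kcal/mol, is lower than that for the trifluoromethyl member, -52.1 kcal/mol.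

And the barrier at the level of the geometries? The calculation has it that the barrier in electronic energy above the separated molecules at B3LYP-D3(BJ)/def2-SVP in the gas phase for the trifluoromethyl member, 13.3 kcal/mol, is higher than that for the fluoro member, 12.1 kcal/mol.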